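The drawing `C[N:6]=[C:8]=Nc1cc(F)cc(F)c1.C[C:5](=[O:7])[OH:4]>>C[NH:6]/[C:8](=N/c1cc(F)cc(F)c1)[O:7][C:5](C)=[O:4]` asks for two new bonds, N6-H4 and C8-O7, and the loss of one, O4-H4. As drawn, from left to right, this step is an addition of a carboxylic acid to a carbodiimide over a ring of six, giving the O-acylisourea. The carbodiimide is `C[N:6]=[C:8]=Nc1cc(F)cc(F)c1`. Its central carbon, C8, carries two double bonds to nitrogen, one of them to N6. N6 bears a methyl group. The other nitrogen bears a phenyl ring with two fluorines, each meta to that nitrogen. The acid is acetic acid, `C[C:5](=[O:7])[OH:4]`. Its carboxyl carbon, C5, bears a methyl group, a double bond to O7 and a single bond to O4, and O4 carries the hydrogen H4. Of the two oxygens of the acid, the carbonyl oxygen O7 is the one that bonds to C8, and the hydroxyl oxygen O4 is the one that gives up H4. On the acid side, O7-C5 drops to a single bond and C5-O4 rises to a double bond. On the carbodiimide side, N6-C8 drops to a single bond. The product is `C[NH:6]/[C:8](=N/c1cc(F)cc(F)c1)[O:7][C:5](C)=[O:4]`. In it, C8 is bound to three heteroatoms: N6, O7 and the nitrogen of the aryl group. N6 carries the methyl group, C8 and the former H4, and O7 links C8 to the acetyl carbon C5. The geometries are those optimised in the gas phase, and a solvent model enters by single-point energies on them; each barrier stands above the separated molecules; every barrier here is an electronic energy at B3LYP-D3(BJ)/def2-SVP. This step has a barrier of 6.9 kcal/mol in a conductor-like polarizable continuum model of acetonitrile and one of 7.6 kcal/mol in the SMD (solvation model based on density) continuum model of acetonitrile, a shift of +0.7 kcal/mol with the change of model. In the class as counted, 47 steps, this change of model moves the barrier by +0.9 kcal/mol in the median; +0.6 kcal/mol to +1.2 kcal/mol covers eight of ten steps; this step belongs to those counted and lies within that span. Turning to a further step of this class, add 0.9 kcal/mol to the value in the conductor-like model of acetonitrile, and the result estimates that step's barrier in the SMD model of acetonitrile; that estimate has a margin of 0.3 kcal/mol, the farthest that the span runs from its median; the margin is as wide as the shift scatters in the class and says nothing of a model's accuracy. For the step at hand, 6.9 kcal/mol plus 0.9 kcal/mol gives 7.8 kcal/mol; in the SMD model of acetonitrile the calculation finds 7.6 kcal/mol; the gap, 0.2 kcal/mol, lies inside the margin; had nothing been added, 0.7 kcal/mol would lie between the two. On the same geometries the more reliable ωB97M-V/def2-TZVP puts this step's gas-phase barrier 7.1 kcal/mol higher than B3LYP-D3(BJ)/def2-SVP does.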